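What changes in `CO[C@@H:4]([CH:9]=[CH2:3])[O:8][C:1]#[N:6]>>CO/[CH:4]=[CH:9]\[CH2:3][N:6]=[C:1]=[O:8]`, and what do I allow for on its barrier?

N6-C3 has to form and O8-C4 has to break. Four other bonds change their order along the way, and we will come to those in a moment. As drawn, from left to right, this step is a [3,3]-sigmatropic rearrangement of an allylic cyanate or thiocyanate to an isocyanate or isothiocyanate.

Let us read the reactant, `[CH2:3]=[CH:9][C@H:4](OC)[O:8][C:1]#[N:6]`, from its atoms. C4 is a stereocentre, and it carries a hydrogen, a methoxy group, the vinyl group and the oxygen O8. The vinyl group is joined to C4 through C9, and C3 is its methylene end. O8 links C4 to C1, and C1 is the carbon of the cyano group, triple-bonded to the nitrogen N6. The chain of reacting atoms therefore runs from N6 through C1, O8, C4 and C9 to C3, and its two ends, N6 and C3, are the atoms that have to meet. No bond of the methoxy group changes.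

At the saddle point the reacting atoms form a ring of six atoms: N6, C1, O8, C4, C9 and C3. In the cyanate part, N6-C1 passes from a triple bond to a double bond, and C1-O8 rises to a double bond. In the three-carbon part, C4-C9 rises to a double bond and C9-C3 drops to a single bond.

The product is `CO/[CH:4]=[CH:9]\[CH2:3][N:6]=[C:1]=[O:8]`. C1 now bears N6 and O8 by double bonds, with O8 terminal and N6 bonded to the methylene carbon C3. C4 is no longer a stereocentre: it bears the methoxy group, a hydrogen and the new double bond to C9, drawn with the methoxy group and C3 cis.

The geometries come from B3LYP-D3(BJ)/def2-SVP; the barriers, electronic energies in the gas phase, count from the reactant at its lowest located minimum. -2.1 kcal/mol: by so much this step's barrier moves from M06-2X/def2-TZVP, 15.9 kcal/mol, to ωB97M-V/def2-TZVP, 13.8 kcal/mol. Over 165 steps of the class, computed alike, that change has a median of -2.2 kcal/mol; its middle eight tenths run from -2.8 kcal/mol to -1.1 kcal/mol: this step lies inside that span. For a next step of this class computed alike: add the class's median to the barrier at M06-2X/def2-TZVP and allow for 1.1 kcal/mol: in eight of ten or more of these steps the sum lay that near the barrier at ωB97M-V/def2-TZVP. For this step the sum is 13.7 kcal/mol and the barrier at ωB97M-V/def2-TZVP 13.8 kcal/mol: 0.1 kcal/mol apart, within the allowance; without the median added the miss is 2.1 kcal/mol; this step is one of the 165 steps counted.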